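The bonds that have to be made in `Cl[C:2]#[N+:3][N-:5]c1ccccc1.O=C[CH:6]=[CH2:1]>>O=C[C@@H:6]1[C:2](Cl)=[N:3][N:5](c2ccccc2)[CH2:1]1` are C2-C6 and N5-C1, and none breaks outright: C2-N3 drops to a double bond and C6-C1 drops to a single bond. One reactant, `Cl[C:2]#[N+:3][N-:5]c1ccccc1`, is a chain of three atoms, C2, N3 and N5. C2 carries the chlorine and is joined to N3 by a triple bond; N3 bears the formal positive charge and is joined by a single bond to N5, which bears the formal negative charge and the phenyl group. The other reactant, `[CH2:1]=[CH:6]C=O`, is an aldehyde: its formyl group stands on C6, and C6 is joined by a double bond to C1, a methylene end. The pairing in this case is C2 with C6 and N5 with C1, so the carbon end of the chain meets the carbon that bears the formyl group, and the nitrogen end meets the methylene end. A ring closes through these two contacts, and the product as drawn, `O=C[C@H:6]1[CH2:1][N:5](c2ccccc2)[N:3]=[C:2]1Cl`, has it with five atoms: C6, C2, N3, N5 and C1, in that order. In that product C2 keeps its chlorine and is joined to N3 by a double bond, N5 keeps its phenyl group and is joined to C1, and C6 keeps its formyl group and is a stereocentre. The formal charges on N3 and N5 are absent from the product as drawn. Both new bonds belong to the same step, and at its transition state the reacting atoms form a ring of five atoms, with the formyl group s-trans to the reacting C6-C1 double bond. How high is the barrier to that saddle point?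

Energies are electronic, at B3LYP-D3(BJ)/def2-SVP; the barrier is counted from the complex of the two partners; each number in a solvent rests on single points at the gas-phase geometries and is set against the gas phase; 0.5 kcal/mol or less counts as about the same. For this step the calculation finds a barrier of 3.7 kcal/mol in the gas phase. For acetonitrile, the conductor-like model lowers the barrier by 0.1 kcal/mol; SMD lowers it by 0.4 kcal/mol: both count as about the same as in the gas phase. For toluene, the conductor-like model leaves the barrier unchanged to the tenth of a kcal/mol; SMD lowers it by 0.5 kcal/mol: both count as about the same as in the gas phase. Acetonitrile and toluene leave the barrier about where the other does, 0.1 kcal/mol apart, both in the conductor-like model. The chlorine on C2, the phenyl group on N5 and the formyl group on C6 are substituents outside the ring of the product as drawn. The charges are IAO charges. The labelled atoms are C2, N3 and N5 of the chain that carries the chlorine and the phenyl group, and C6 and C1 of the carbon-carbon double bond of the aldehyde; at them C2-C6 and N5-C1 form, C2-N3 drops to a double bond and C6-C1 drops to a single bond. The labelled atoms bear 0.15 e less charge, whatever its sign, at the transition state than at the reactant end of the path. In every 100 steps computed alike whose labelled atoms bear over 0.10 e less charge, signs aside, at the transition state, acetonitrile in the conductor-like model lowers the barrier in 31, raises it in 33 and leaves it about the same in 36: this step belongs to the 36 with about the same barrier; in SMD acetonitrile leaves this step's barrier about the same.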